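Start with the drawing and with the groups at its reacting atoms: `CC(=O)OCC[C:6]#[CH:8].C1CO[BH:4]O1>>CC(=O)OCC[C:6](=[CH2:8])[B:4]1OCCO1`. The step drawn here, read from left to right, is a hydroboration of an alkyne by a free monomeric borane, boron and hydrogen adding to one side over four centres. What sits on the alkyne? Its triple bond joins C6 and C8. C8 stands at the end of the chain and bears one hydrogen. C6 bears a chain of two methylene carbons, and that chain ends at the single-bonded oxygen of an acetate ester, with a methyl group on the carbonyl carbon. And the partner? The borane is a five-membered ring of boron, two oxygens and two carbons. Its boron, B4, is bonded to the two ring oxygens and to the hydrogen H4, and those three atoms are all it bears. How many bonds must change? Two form and one breaks, and one more changes its order. B4-H4 breaks. C6-B4 forms, a new bond from the alkyne carbon that bears the chain to boron. C8-H4 forms, a new bond from the end carbon to the hydrogen that boron gives up. C6-C8 drops to a double bond. What is new in the product, `[CH2:8]=[C:6](CCOC(C)=O)[B:4]1OCCO1`? C6 now bears the boron of the ring beside its chain, and C8 now bears two hydrogens. B3LYP-D3(BJ)/def2-SVP for energies, geometries and harmonic frequencies alike, ideal gases at 298.15 K and 1 atm each; in this class two molecules meet at the saddle point, and barriers count from the separated molecules. To reach a free energy of activation the electronic barrier is corrected for zero-point energy, for thermal enthalpy and, through minus the temperature times its change, for entropy. This step shows 28.4 kcal/mol as electronic barrier and 42.5 kcal/mol in free energy, hence a correction of +14.1 kcal/mol. Taken alone the entropy term amounts to +14.4 kcal/mol; joining two freely moving molecules into one unit at the saddle point trades translation and rotation for vibration. Counted over 126 of the class's steps, the correction has a median of +12.8 kcal/mol; the middle four fifths reach from +11.2 kcal/mol to +14.2 kcal/mol; the step told here lies inside that range. To estimate a further step of this class, add 12.8 kcal/mol to its electronic barrier and expect to be within 1.6 kcal/mol, as for at least four in five counted steps. Applied here the rule yields 41.2 kcal/mol, the calculation 42.5 kcal/mol; that leaves 1.3 kcal/mol, which is inside the margin.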